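Look at what sits on and next to the reacting atoms in this reaction: `Fc1c(F)c(F)c([C:8]([CH:3]=[C:2]=[O:1])=[O:10])c(F)c1F.C[C:5]#[CH:7]>>C[c:5]1[o:10][c:8](-c2c(F)c(F)c(F)c(F)c2F)[cH:3][c:2](=[O:1])[cH:7]1`. C8 carries a pentafluorophenyl ring, a benzene ring with a fluorine on each of its five free carbons. C3 carries one hydrogen, C5 a methyl group, and C7 one hydrogen. The step drawn here, read from left to right, is a [4+2] cycloaddition of an alpha-oxoketene with an alkyne to a 4H-pyran-4-one.

What is the left-hand molecule? It is a ketene: C3 is double-bonded to C2, and C2 is double-bonded to O1. On C3 stands a carbonyl group, with C8 double-bonded to O10, and that carbonyl carbon links the ketene to the fluorinated ring. And its partner? That is propyne, with C5 triple-bonded to C7, the methyl group on C5 and the terminal hydrogen on C7.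

Now read along the oxoketene from the carbonyl oxygen to the ketene carbon. You pass O10, C8, C3 and C2, a stretch of four atoms with O10 and C2 as its ends. The alkyne offers its two carbons, C5 and C7. Which end meets which? As drawn, O10 meets the methyl-bearing C5, and C2 meets the hydrogen-bearing C7. So O10-C5 forms and C2-C7 forms: two new single bonds, one carbon-oxygen and one carbon-carbon.

What has to change in the old bonds? Within the four-atom stretch, O10-C8 drops to a single bond, C3-C2 drops to a single bond, and C8-C3 rises to a double bond. In the alkyne, C5-C7 drops to a double bond.

What is new in the product? It is a six-membered ring of O10, C8, C3, C2, C7 and C5, with O10 as its one ring oxygen. C5 now bears O10 beside its methyl group, C7 bears C2 beside its hydrogen, and O1 stands outside the ring as the carbonyl oxygen on C2.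

Counted from the separated molecules; in this class two molecules meet at the saddle point; all at B3LYP-D3(BJ)/def2-SVP, geometries and harmonic frequencies too, as ideal gases at 298.15 K and 1 atm each. From electronic to Gibbs free energy a barrier adds three changes: zero-point energy, thermal enthalpy, and entropy times minus the temperature. 10.9 kcal/mol in electronic energy, 22.8 kcal/mol in free energy: a correction of +11.9 kcal/mol. The entropy term alone comes to +11.6 kcal/mol: at the saddle point two molecules move as one unit, and free motion has turned into vibration. 239 reactions counted for the class: a median correction of +12.7 kcal/mol, four in five between +11.4 kcal/mol and +13.9 kcal/mol; here it lies inside that range. A margin of 1.3 kcal/mol around the electronic barrier plus 12.7 kcal/mol took in at least four in five of these reactions: keep it for a further reaction. Here: 23.6 kcal/mol by the sum, 22.8 kcal/mol by the calculation: 0.8 kcal/mol apart, inside the margin. This step's electronic barrier is better taken from ωB97M-V/def2-TZVP, which on the same geometries gives 18.2 kcal/mol.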